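`[H]/[N:4]=[NH+:5]/[C-:6](N=C(C)C)[CH3:1]`

Student: In this hydrogen shift, how do I follow what the atoms do on the way from one structure to the other?

Tutor: Start with the ring of atoms in which the bonds change. Going round it, you meet H1, C1, C6, N5 and N4, and from N4 you are back at H1: five atoms. In the starting structure `[H]/[N:4]=[NH+:5]/[C-:6](N=C(C)C)[CH3:1]` the hydrogen H1 sits on the methyl carbon C1. C1 is bonded to C6, which is drawn with a negative formal charge. C6 carries N5, drawn with a positive formal charge and one hydrogen, and N5 is doubly bonded to N4, the terminal nitrogen with its own hydrogen. C6 also holds the nitrogen of the isopropylidene imine group, which keeps its drawn bonds throughout.

Now look at the product, `CC(C)=N[C:6]([NH:5][NH2:4])=[CH2:1]`. H1 has moved to N4, and no formal charges are drawn any more. Read the changes off one at a time. N4-H1 forms. C1-H1 breaks. C6-C1 rises to a double bond, leaving C1 as a methylene end. N5-N4 drops to a single bond.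

That leaves three things open. Where along the path does the transition state lie? How high is it? And how do the breaking and the forming bond to H1 stand relative to each other at the top?

Two conventions are needed for the walk along the path. On the energies, the level is B3LYP-D3(BJ)/def2-SVP in the gas phase and the energies are given in electronic energy, unless something else is named; a barrier is counted from the minimum at the reactant end of the path. On the bonds, by bond order is meant the Wiberg bond order in the IAO basis, by charge the IAO charge.

Begin at the reactant end and look at H1 between its two partners, the carbon that holds it and the nitrogen that will receive it. There, 4% into the stretch of the path in which the bonds change, the electronic energy at B3LYP-D3(BJ)/def2-SVP in the gas phase stands at 10.1 kcal/mol above the minimum at the reactant end of the path; N4-H1 is 1.98 Å long (bond order 0.06), C1-H1 is 1.11 Å long (0.88).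

Next, ask where the top of the path is. In the calculation, the transition state lies at 43% of the stretch of the path in which the bonds change. Look once again at the two bonds to H1 at that place: 43% into the stretch of the path in which the bonds change, the electronic energy at B3LYP-D3(BJ)/def2-SVP in the gas phase stands at 29.2 kcal/mol above the minimum at the reactant end of the path; N4-H1 is 1.36 Å long (bond order 0.46), C1-H1 is 1.43 Å long (0.46).

Your question about the two bonds is answered at this same place: at the transition state, C1-H1 and N4-H1 are about equally far along. As to where on the way each passes its midpoint, C1-H1 reaches half of its change at 42% of the stretch of the path in which the bonds change, and N4-H1 reaches half of its change at 44% of that stretch. For the position of the saddle point, judged by how far the bond changes have come, the transition state is central. Is there any resting place on the way? The computed profile says that the path runs in one stage.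

Now the height. The climb to the saddle point is a barrier in electronic energy above the minimum at the reactant end of the path at B3LYP-D3(BJ)/def2-SVP in the gas phase that comes to 29.2 kcal/mol. A single-point energy on the same geometries yields a barrier in electronic energy above the minimum at the reactant end of the path at ωB97M-V/def2-TZVP//B3LYP-D3(BJ)/def2-SVP in the gas phase that comes to 26.8 kcal/mol.

Finally, go on past the top to the product end, and look at how H1 now stands to the nitrogen that has taken it and to the carbon it has left. At that end, 98% into the stretch of the path in which the bonds change, the electronic energy at B3LYP-D3(BJ)/def2-SVP in the gas phase stands at 7.9 kcal/mol above the minimum at the reactant end of the path; N4-H1 is 1.06 Å long (bond order 0.87), C1-H1 is 2.06 Å long (0.05).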